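Notes to self on the formyl shift in `C=[C:3]([CH:1]=O)/[C:9](C)=[N:5]/N` going to `C=[C:3]=[C:9](C)[N:5](N)[CH:1]=O`.

The forecaster thought of an acyl migration on seeing the structures. It pictured the formyl carbon leaving the alkene carbon and being caught by the imine nitrogen. The forecaster reasoned that the nitrogen lone pair would add to the carbonyl carbon while the old carbon-carbon bond comes apart. It reasoned that the amino group on the nitrogen should help the new bond by lone-pair donation. The forecaster argued that the carbonyl group would let the migrating carbon take up electron density, so that this carbon would be neither a bare carbanion nor a bare carbocation. Against that, the forecaster judged that a four-membered cyclic arrangement with a carbon-carbon sigma bond breaking and an allene being born should be costly, and the barrier was guessed on those grounds. The forecaster pictured the formyl carbon sitting between its old and its new partner, so both partial bonds should be long and alike in length. It assumed that bond making and bond breaking would run nearly synchronously, so the transition state should lie midway.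

What the drawings alone say, for my own bookkeeping. C1 is the formyl carbon, and in the reactant it hangs on C3, the carbon that also carries the terminal methylene group. C3 is joined to C9, which bears the methyl group and is doubly bonded to N5; N5 carries the amino group. In the step C1-N5 forms and C3-C1 breaks. C9-C3 rises to a double bond, and C9-N5 drops to a single bond. The product is therefore an allene with a formylated nitrogen on C9. The reacting atoms C1, C3, C9 and N5 make a ring of four atoms at the transition state.

Geometry comes next, starting with the new bond. The optimised saddle point has C1-N5 at 1.54 Å at the transition state, and the same bond ends as C1-N5 at 1.37 Å at the product end of the path. The blind forecast of 1.95 Å for C1-N5 at the transition state is 0.41 Å longer than the calculated value. Now the bond that is given up. It starts as C3-C1 at 1.50 Å at the reactant end of the path, and the saddle point shows C3-C1 at 2.15 Å at the transition state. For this distance, the forecast of 1.95 Å for C3-C1 is 0.20 Å shorter than the calculated value.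

Before the electronic bookkeeping, a convention to remember: the bond orders are of Wiberg's kind, in the IAO basis and the charges are IAO charges. At the saddle point the calculation finds a C1-N5 bond order of 0.79 at the transition state and a C3-C1 bond order of 0.36. The two bonds of the backbone that only change order come out with a C9-C3 bond order of 1.26 and a C9-N5 bond order of 1.45. The charges I want side by side, atom by atom. C3 carries a charge of -0.04 e on C3 at the reactant end of the path and then a charge of -0.24 e on C3 at the transition state. N5 has a charge of -0.15 e on N5 at the reactant end of the path and then a charge of -0.03 e on N5 at the transition state. For C1 the pair is a charge of 0.26 e on C1 at the reactant end of the path and a charge of 0.26 e on C1 at the transition state.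

How far along is each bond? C1-N5 stands at 66% of its change in bond order, and C3-C1 stands at 65% of its change in bond order. At the transition state, C1-N5 and C3-C1 are about equally far along, and the computed structure has a synchronicity of 0.99 at the transition state. On where the saddle point lies along the path, the blind forecast that the transition state would be central does not hold: this is a late transition state.

Energies come at the end, with the convention up front: energies are given in electronic energy at B3LYP-D3(BJ)/def2-SVP in the gas phase, unless something else is named, and a barrier is counted from the minimum at the reactant end of the path. From end to end the step comes with a 7.9 kcal/mol reaction energy in electronic energy between the minima at the two ends of the path at B3LYP-D3(BJ)/def2-SVP in the gas phase. The climb to the four-membered saddle point comes out as a barrier of 55.7 kcal/mol in electronic energy above the minimum at the reactant end of the path at B3LYP-D3(BJ)/def2-SVP in the gas phase. The blind forecast of 36.0 kcal/mol for the barrier in electronic energy above the minimum at the reactant end of the path at B3LYP-D3(BJ)/def2-SVP in the gas phase lies 19.7 kcal/mol under the calculated value.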